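Look at the reactant, `c1coc(/[CH:1]=[CH:9]\[CH2:7][O:5][CH:4]=[CH2:8])n1`, and read it from left to right. You see an oxazole ring, a ring of five atoms, and it is attached to C1. C1 is doubly bonded to C9 with cis geometry, C9 carries the methylene C7, C7 is joined to the oxygen O5, and O5 bears a vinyl group made of C4 and the terminal methylene C8. Now look at the product, `c1coc([C@@H:1]([CH2:8][CH:4]=[O:5])[CH:9]=[CH2:7])n1`. What has to happen? C8-C1 forms, and O5-C7 breaks. In the drawings C4-O5 rises to a double bond, giving an aldehyde, and C7-C9 rises to a double bond, giving a terminal vinyl group. C8-C4 drops to a single bond, and C9-C1 drops to a single bond. C1 ends up as a stereocentre that still carries the oxazole ring. The reacting atoms form a ring of six atoms at the transition state, and the path treated here is the boat.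

What would you say with nothing but these drawings? A forecaster who saw only the structures reasoned that a rearrangement of this kind should run as a single concerted event with no intermediate. It expected the boat arrangement to cost something over the chair and placed its guess for the barrier accordingly. The forecaster pictured a dissociative transition state, so the carbon-oxygen bond should give way before the carbon-carbon bond closes. The forecaster thought that forming a strong carbonyl group should make the reaction exothermic, so the transition state should come early.

Now to the calculation, and two conventions come with it. For the energies, what follows is electronic energy at B3LYP-D3(BJ)/def2-SVP in the gas phase wherever nothing else is named, with each barrier counted from the minimum at the reactant end of the path. For the bonds, charges are IAO charges and bond orders are Wiberg bond orders in the IAO basis.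

Walk along the path from the reactant end and keep your eye on the two bonds that are made and broken. Where is the top? You find that at 42% of the stretch of the path in which the bonds change the electronic energy at B3LYP-D3(BJ)/def2-SVP in the gas phase is 33.8 kcal/mol above the minimum at the reactant end of the path, with C8-C1 at 2.50 Å (bond order 0.26), O5-C7 at 2.08 Å (0.31). The climb to this point is a 33.8 kcal/mol barrier in electronic energy above the minimum at the reactant end of the path at B3LYP-D3(BJ)/def2-SVP in the gas phase. On the same geometry the second method returns a 40.8 kcal/mol barrier in electronic energy above the minimum at the reactant end of the path at ωB97M-V/def2-TZVP//B3LYP-D3(BJ)/def2-SVP in the gas phase. On the height of the climb, the blind forecast of 34.0 kcal/mol for the barrier in electronic energy above the minimum at the reactant end of the path at B3LYP-D3(BJ)/def2-SVP in the gas phase was 0.2 kcal/mol too high, which counts as a hit.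

How is the work shared between the two bonds at the top? At the transition state, C8-C1 is less advanced than O5-C7. As to the sequence over the whole stretch, the blind forecast that O5-C7 would change before C8-C1 along the path holds: along the path C8-C1 lags behind O5-C7. And the place of the top itself? The forecast that the transition state would be early does not hold: judged by how far the bond changes have come, the transition state is central.

Carry on toward the product end and look at the same two distances again, now close to the end of the stretch. There at 97% of the stretch of the path in which the bonds change the electronic energy at B3LYP-D3(BJ)/def2-SVP in the gas phase is 8.2 kcal/mol above the minimum at the reactant end of the path, with C8-C1 at 1.70 Å (bond order 0.87), O5-C7 at 2.55 Å (0.02). One question remains: does the path pause anywhere between the two ends? Concerning its course, the blind forecast that the path would run in one stage holds: the path runs in one stage.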